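Which bonds change in the reaction `CC(=O)[C:6]#[N+:7][N-:1]C.N#C/[CH:9]=[CH:3]/C#N>>CC(=O)[C:6]1=[N:7][N:1](C)[C@@H:3](C#N)[C@@H:9]1C#N`, and how high is the barrier of this step?

The ring of atoms in which the bonds change at the transition state has five members: C6, N7, N1, C3 and C9. Three of them, C6, N7 and N1, form a chain in one reactant, and the other two, C9 and C3, are the alkene carbons of the partner. C6 carries the acetyl group and is drawn triple-bonded to N7, which bears the formal positive charge. N1 bears the formal negative charge and the methyl group. The two ends of the chain are therefore C6 and N1.

In the partner, C9 and C3 are joined by a double bond. Each bears one hydrogen and one cyano group, and the two cyano groups are drawn trans. C3 and C9 carry the same groups, so it makes no difference to the connectivity which of them meets C6.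

C6-C9 and N1-C3 form in the same step, and these new bonds tie both ends of the chain to the alkene. N1-N7 is drawn as a single bond in reactant and product alike. None of the bonds to the acetyl, methyl or cyano groups is among those that change.

The product as drawn has a five-membered ring with one double bond, between C6 and N7, and it carries no formal charges. C3 and C9 are stereocentres in the product, each with a hydrogen, a cyano group and two ring neighbours.

That settles the bonds, and the height of the barrier comes from the calculation.

Each number in a solvent rests on single points at the gas-phase geometries, in electronic energy at B3LYP-D3(BJ)/def2-SVP, and is set against the gas phase; the barrier is counted from the complex of the two partners; up to 0.5 kcal/mol counts as about the same. For this saddle point the calculation gives a barrier of 9.6 kcal/mol in the gas phase. In acetonitrile the conductor-like model lowers the barrier by 3.1 kcal/mol and SMD lowers it by 3.1 kcal/mol. In toluene the conductor-like model lowers the barrier by 1.6 kcal/mol and SMD lowers it by 1.1 kcal/mol. In the conductor-like model the barrier comes out 1.5 kcal/mol lower in acetonitrile than in toluene. Charges are IAO charges.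

The labelled atoms are C6, N7 and N1 of the chain and the alkene carbons C3 and C9: C6-C9 and N1-C3 form, C6-N7 drops to a double bond and C9-C3 drops to a single bond. Signs aside, the labelled atoms bear 0.12 e less charge at the transition state than at the reactant end of the path. Of every 100 steps computed alike whose labelled atoms bear over 0.10 e less charge, signs aside, at the transition state, acetonitrile in the conductor-like model lowers the barrier in 31, leaves it about the same in 36 and raises it in 33: this step is one of the 31 with the lower barrier; in SMD acetonitrile lowers this step's barrier.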